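`Clc1ccc([C@@H:4]2[CH2:8][CH:1]=[N:9]2)cc1`

C8-C4, C8-C1, N9-C4 and C1-N9 are the four bonds to keep an eye on in `Clc1ccc([C@@H:4]2[CH2:8][CH:1]=[N:9]2)cc1>>Clc1ccc(/[CH:4]=[N:9]/[CH:1]=[CH2:8])cc1`. The step drawn here, read from left to right, is a four-electron ring opening of a 1-azetine.

The starting material is a four-membered ring of three carbons and one nitrogen. Going round it, the atoms run C4, C8, C1, N9, and N9 closes back onto C4. C1 and N9 share the one double bond of the ring, and C1 carries a single hydrogen. N9 has no hydrogen and no substituent, only its two ring neighbours. C8 is the ring methylene, with two hydrogens and nothing else on it. C4 is the substituted ring carbon: it holds one hydrogen and a para-chlorophenyl group, and it is the one stereocentre of the molecule as drawn. The chlorine stands on the benzene ring, para to C4, and none of the four bonds touches that ring.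

One bond is cut outright: C8-C4 breaks, and the four-membered ring is gone with it. The other three bonds stay in place and change their order, and they make up what is new in the open-chain product `[CH2:8]=[CH:1]/[N:9]=[CH:4]/c1ccc(Cl)cc1`. C8-C1 rises to a double bond, which leaves C8 as a terminal methylene and C1 with one hydrogen and N9 on it, a vinyl group on nitrogen. C1-N9 drops to a single bond. N9-C4 rises to a double bond, drawn trans, with the aryl group on C4 and C1 on N9 at opposite sides; C4 keeps its hydrogen and its aryl group and is no longer a stereocentre.

On geometries from B3LYP-D3(BJ)/def2-SVP throughout: electronic energies in the gas phase, with barriers from the reactant at its lowest located minimum. The barrier of this step: 25.7 kcal/mol at B3LYP-D3(BJ)/def2-SVP; 29.8 kcal/mol at ωB97M-V/def2-TZVP; the move, +4.1 kcal/mol. Of its class 328 steps are computed alike: for them that move has a median of +3.7 kcal/mol, and eight of ten lie between +2.7 kcal/mol and +5.3 kcal/mol: this step lies inside that span. For a next step of this class computed alike: add the class's median to the barrier at B3LYP-D3(BJ)/def2-SVP and allow for 1.6 kcal/mol: so near the sum came to the barrier at ωB97M-V/def2-TZVP in eight of ten or more of these steps. This step's own sum, 29.4 kcal/mol, misses its barrier at ωB97M-V/def2-TZVP by 0.4 kcal/mol: within the allowance.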